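Every bond and both stereocentres stay as they are on either side of this step, and that is where the answer to your question about what moves here begins. Here is the molecule: `c1cc(S(=O)(Nc2ccc(cc2)Br)=O)cc(c1)C(=O)[NH:5][C@@H:7]1[CH2:1][CH2:2][CH2:8][C@H:6]([C:4]#N)[CH2:3]1`. What happens here is a cyclohexane ring passing out of its chair. The ring runs C6-C8-C2-C1-C7-C3, and those atoms do the folding while each keeps its neighbours. OrbMol v2 (a neural network potential) supplied the geometries and energies. Now read what sits on that ring. C6 carries the nitrile through C4, and C7 carries the amide nitrogen N5, with C3 lying between those substituted carbons. C8, C2, C1 and C3 are plain methylene groups, each with hydrogens alone beside the ring bonds. Beyond N5 a carbonyl leads to a benzene ring, and that ring holds a sulfonamide whose nitrogen bears a bromophenyl group; this whole arm rides along on C7 as the ring folds. The stereo marks on C6 and C7 fix the face of the ring each group takes, yet they leave some things open. How do the nitrile and the amide nitrogen stand at the start? In the chair, C4 on C6 is axial and N5 on C7 is axial. Does that make this chair the better of the ring's chairs? A chair with an axial group need not be the lower of the ring's two chairs. What shapes lie at the ends of the step? The two minima are a chair and a twist-boat. How puckered does the ring get along the way? At the saddle point the ring's puckering amplitude comes to 0.59 Å; it is 0.55 Å in the chair and 0.77 Å in the twist-boat. The potential was trained to match ωB97M-V in def2-TZVPD. What does the climb cost, and where does it end? Barriers start from the starting minimum, in gas-phase electronic energy. Leaving the chair, the ring passes over a barrier of 11.6 kcal/mol. The barrier rests on a single initial conformer. Counted from the start, the final form is 5.8 kcal/mol higher. The twist-boat then faces a barrier of 5.8 kcal/mol for the way back. Other ways out of this chair, and the other chair, were not computed.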